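Read off the structures, `C[N+:9](C)([O-:5])[CH2:1]/[CH:3]=[CH:2]/c1ccc(C#N)cc1` and `C[N+:9](C)([O-:5])[CH2:1]/[CH:3]=[CH:2]/c1ccncc1` share one core: a positively charged nitrogen, N9, carries two methyl groups and the negatively charged oxygen O5, and it is bound to the methylene carbon C1, which is joined to the alkene carbons C3 and C2. The one change is the ring on C2: a 4-cyanophenyl group in one member, a 4-pyridyl group in the other. Where the one ring has its cyano group, para to C2, the other has a ring nitrogen. Drawn for the 4-cyanophenyl member, the step is `C[N+:9](C)([O-:5])[CH2:1]/[CH:3]=[CH:2]/c1ccc(C#N)cc1>>C[N:9](C)[O:5][C@@H:2](c1ccc(C#N)cc1)[CH:3]=[CH2:1]`. Oxygen O5 moves onto C2: C2-O5 forms and C1-N9 breaks, while C3-C1 rises to a double bond and C2-C3 drops to a single bond. The varied ring thus sits directly on an atom that gains a bond.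

From the structures, the forecaster reasoned that the allyl fragment would carry partial positive character at the transition state. C2 would then be the terminus where the ring could act on that charge. The forecaster judged both rings to be electron-poor. The forecaster thought the para cyano group would be the stronger acceptor, and it thought a ring nitrogen would be somewhat weaker. The 4-pyridyl member should have the lower barrier because its ring would destabilise the cation-like terminus less. The forecaster reasoned about the size of the gap from two points: both rings would act in the same direction, and the charge at C2 would be only partial.

Energies are given in electronic energy at ωB97M-V/def2-TZVP//B3LYP-D3(BJ)/def2-SVP in the gas phase, unless something else is named, and a barrier is counted from the reactant at its lowest located minimum. On the ordering of the barriers, the blind forecast that the 4-pyridyl member would have the lower barrier holds: the barrier in electronic energy above the reactant at its lowest located minimum at ωB97M-V/def2-TZVP//B3LYP-D3(BJ)/def2-SVP in the gas phase for the 4-pyridyl member, 20.3 kcal/mol, is lower than that for the 4-cyanophenyl member, 21.9 kcal/mol. The blind forecast of 1.2 kcal/mol for the gap by which the 4-pyridyl member would lie below the other, both barriers taken in electronic energy above the reactant at its lowest located minimum at ωB97M-V/def2-TZVP//B3LYP-D3(BJ)/def2-SVP in the gas phase, came out 0.4 kcal/mol too small, which counts as a hit. In the calculation, the barrier in electronic energy above the reactant at its lowest located minimum at ωB97M-V/def2-TZVP//B3LYP-D3(BJ)/def2-SVP in the gas phase of the 4-pyridyl member lies 1.6 kcal/mol below that of the 4-cyanophenyl member.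

The ring stands on C2. The bond to ask about next is C2-O5, and then C1-N9. The bond orders are of Wiberg's kind, in the IAO basis, at B3LYP-D3(BJ)/def2-SVP. The two members are about the same in the C2-O5 distance, the C1-N9 distance, the mean share of their change in bond order that the two forming and breaking bonds have made and the synchronicity, all at the transition state. Within each member, the two bonds can be set against one another: at the transition state of the 4-cyanophenyl member, C2-O5 is less advanced than C1-N9, and at the transition state of the 4-pyridyl member, C2-O5 is less advanced than C1-N9. On the place of the saddle point along the path, the transition state is central in both members. At the end of the step, the reaction energy in electronic energy between the separate, relaxed molecules of the two sides at ωB97M-V/def2-TZVP//B3LYP-D3(BJ)/def2-SVP in the gas phase for the 4-cyanophenyl member, -9.8 kcal/mol, is higher than that for the 4-pyridyl member, -11.6 kcal/mol. Set beside these figures, the barrier in electronic energy above the reactant at its lowest located minimum at B3LYP-D3(BJ)/def2-SVP in the gas phase for the 4-cyanophenyl member, 9.7 kcal/mol, and that for the 4-pyridyl member, 9.0 kcal/mol, are about the same.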